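The forecaster reasoned that a hydroxyl group would have to walk from one end of a three-carbon frame to the other. Let us draw what it saw. On the left of the board we have `O/[CH:7]=[C:2](\O)[C:1](=[O:4])[OH:9]`, on the right `O[CH:7]([OH:9])[C:2](O)=[C:1]=[O:4]`. O9 is the hydroxyl oxygen of the acid group on C1. C1 is joined to C2, and C2 is joined to C7, the carbon at the other end of the enol unit. In the product O9 sits on C7, which now carries two hydroxyl groups and one hydrogen. So C7-O9 forms and C1-O9 breaks. C2-C7 drops to a single bond, and C1-C2 rises to a double bond. C1 keeps its double bond to O4 in both drawings, so on the right it stands between two double bonds.

Now the argument from the structures alone. The forecaster pictured the oxygen passing over the middle carbon inside a small ring of reacting atoms. It reasoned that such a tight passage should be costly, and it thought that the lone pairs of the oxygen would relieve only part of that cost. The forecaster judged the product to be poorer in energy terms than the reactant, since the conjugated acid and enol would give way to a cumulated unit and a saturated carbon. It thought that the hydroxyl groups on C2 and C7 might help the shift a little, but it held that this help could not make up for what would be given away. On those arguments the forecaster expected a large barrier. The forecaster reasoned that a product lying well above the reactant should bring a late, product-like transition state. It therefore expected the new bond to be fairly developed and the old bond to be substantially stretched, and it guessed that the breaking bond would be the longer of the two.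

We turn to the calculation, geometry before energy. The four reacting atoms C1, C2, C7 and O9 close a ring at the saddle point, and the path runs in one stage. The calculation gives C7-O9 at 1.84 Å and C1-O9 at 1.66 Å at the transition state. For reference we write next to them C1-O9 at 1.35 Å at the reactant end of the path and C7-O9 at 1.40 Å at the product end of the path. The saddle point carries a single imaginary frequency of 498i cm-1.

How far have the bonds changed there? A word on definitions: the charges are IAO charges and the bond orders are of Wiberg's kind, in the IAO basis, at B3LYP-D3(BJ)/def2-SVP. The calculation gives a bond order of 0.47 for C7-O9 at the transition state and a bond order of 0.58 for C1-O9. On that scale, on average the two forming and breaking bonds stand at 47% of their change in bond order. Along the carbon frame it gives a bond order of 1.12 for C2-C7 and a bond order of 1.37 for C1-C2. For the receiving carbon we note C7 with a charge of 0.04 e at the reactant end of the path and C7 with a charge of 0.26 e at the transition state.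

Now the energies, and the convention goes on the board once: barriers are counted from the minimum at the reactant end of the path; unless something else is named they are given in electronic energy, in the gas phase, at ωB97M-V/def2-TZVP//B3LYP-D3(BJ)/def2-SVP. The calculation gives a barrier of 65.3 kcal/mol in electronic energy above the minimum at the reactant end of the path at ωB97M-V/def2-TZVP//B3LYP-D3(BJ)/def2-SVP in the gas phase. For the whole step it gives a reaction energy of 34.7 kcal/mol in electronic energy between the minima at the two ends of the path at ωB97M-V/def2-TZVP//B3LYP-D3(BJ)/def2-SVP in the gas phase.

We go through the guesses one at a time. On the height: the blind forecast of 48.0 kcal/mol for the barrier in electronic energy above the minimum at the reactant end of the path at ωB97M-V/def2-TZVP//B3LYP-D3(BJ)/def2-SVP in the gas phase came out 17.3 kcal/mol too low. On the forming bond: the blind forecast of 1.88 Å for C7-O9 at the transition state came out 0.04 Å too long, which counts as a hit. On the breaking bond: the forecast of 1.98 Å for C1-O9 came out 0.32 Å too long. On the place of the saddle point along the path: the blind forecast that the transition state would be late does not hold: this is a central transition state.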